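`C[N:8]=[C:1]=O.C#[C:6][C:2](C)=O`

Four atoms make up the ring at the saddle point of this step, C1, N8, C2 and C6, and the reaction as drawn is `C[N:8]=[C:1]=O.C#[C:6][C:2](C)=O>>C#[C:6][C:1](=O)[N:8](C)[C:2](C)=O`. In this step, as in every member of its class, a carbon-carbon bond forms, a carbon-nitrogen bond forms, a carbon-carbon bond breaks and a carbon-nitrogen double bond becomes a single bond; the members are steps that start from two molecules, all from a public data set and recomputed here. In the steps of one class the same bonds change and the same ones share an atom; the members have at most 10 non-hydrogen atoms. One molecule, `C[N:8]=[C:1]=O`, is methyl isocyanate: N8 carries the methyl group and a double bond to C1, and C1 carries a second double bond, to oxygen. The other, `C#[C:6][C:2](C)=O`, is a methyl ketone with an ethynyl group on its carbonyl carbon. That carbonyl carbon, C2, carries the methyl group, the oxygen and C6. C6 is the inner carbon of the terminal alkyne, joined by the triple bond to the carbon that bears the alkyne hydrogen. C1-C6 forms between the central carbon of the isocyanate and the inner alkyne carbon. N8-C2 forms between the isocyanate nitrogen and the ketone's carbonyl carbon. C2-C6, the bond from that carbonyl carbon to the ethynyl group, breaks. N8-C1 drops to a single bond. New in the product, `C#[C:6][C:1](=O)[N:8](C)[C:2](C)=O`, is an imide nitrogen: N8 now bears the methyl group, C1 and C2, with C2 as the carbonyl carbon of an acetyl group, while C1 now bears its oxygen, N8 and the ethynyl group through C6. The two barriers are taken from the separated molecules; one level serves throughout, B3LYP-D3(BJ)/def2-SVP, for geometries and harmonic frequencies too; free energies are for ideal gases at 1 atm each, 298.15 K; in this class two molecules meet at the saddle point. To the electronic barrier are added the changes in zero-point energy and thermal enthalpy and the entropy term, which is minus the temperature times the change in entropy. This step's barrier: 43.6 kcal/mol in electronic energy, 57.0 kcal/mol in free energy; the correction is +13.4 kcal/mol. Two molecules become one unit at the saddle point, so free motion turns into vibration: the entropy term alone comes to +13.8 kcal/mol. In the 41 steps counted for this class the median correction is +13.5 kcal/mol, four in five from +12.0 kcal/mol to +14.2 kcal/mol; this step's correction lies inside that range. Adding 13.5 kcal/mol to the electronic barrier of each of these steps gave the one in free energy to within 1.5 kcal/mol in at least four cases in five: the margin to keep. Applied here the rule yields 57.1 kcal/mol, the calculation 57.0 kcal/mol; that leaves 0.1 kcal/mol, which is inside the margin.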